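`C[CH2:8][C@H:4](CC=O)[N+:2](C)(C)[O-:9]`

The bonds to be made and broken are H8-O9, C8-H8 and C4-N2, with their heavy atoms all labelled in the reaction as drawn: `C[CH2:8][C@H:4](CC=O)[N+:2](C)(C)[O-:9]>>C/[CH:8]=[CH:4]/CC=O.C[N:2](C)[OH:9]`. As drawn, from left to right, this step is a Cope elimination. On the left stands one molecule, an amine oxide on a chain of five carbons that ends in an aldehyde group. N2 is bonded to two methyl groups, O9 and C4; it bears the formal positive charge, and O9 bears the formal negative charge. C4 is a stereocentre, drawn with a defined configuration, and holds one hydrogen, N2, C8 and a methylene group leading to the aldehyde carbon. C8 holds a methyl group, C4 and two hydrogens, one of them H8. On the right stand two neutral molecules. One is an unsaturated aldehyde, `C/[CH:8]=[CH:4]/CC=O`, with a chain of five carbons. The other is dimethylhydroxylamine, `C[N:2](C)[OH:9]`, in which O9 carries the former H8. H8 passes from C8 to O9: C8-H8 breaks and H8-O9 forms. C4-N2 breaks, which parts the carbon chain from the nitrogen. C8-C4 rises to a double bond, drawn trans. C4 is a stereocentre on the left side alone. The two levels differ in how the energy is computed, not in the structures: the geometries are those of B3LYP-D3(BJ)/def2-SVP; reaction energies are differences between the separate, relaxed molecules of the two sides; electronic energies in the gas phase are used throughout. For this step the calculation gives a reaction energy of 6.5 kcal/mol at B3LYP-D3(BJ)/def2-SVP and of 2.8 kcal/mol at B3LYP-D3(BJ)/def2-TZVP: a shift of -3.7 kcal/mol. Within the class, over 81 counted steps, the shift has a median of -3.1 kcal/mol, eight of ten from -4.4 kcal/mol to -2.0 kcal/mol; this step, one of those counted, lies inside that span. As to a further step of the class, the estimate of the reaction energy at B3LYP-D3(BJ)/def2-TZVP is the value at B3LYP-D3(BJ)/def2-SVP less 3.1 kcal/mol, allowing 1.3 kcal/mol (how far that span reaches from its median); that margin is on the change of level alone. For this step the rule yields 6.5 kcal/mol less 3.1 kcal/mol, that is 3.4 kcal/mol, against 2.8 kcal/mol at B3LYP-D3(BJ)/def2-TZVP; the two values lie 0.6 kcal/mol apart, inside the margin; if the 3.1 kcal/mol is left out, the gap comes to 3.7 kcal/mol.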